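Look at the bonds in `C/[N:7]=[N+:3](\C)[N-:1]C1CC1.Cl[C:8]#[CH:5]>>C[N:7]1[N:3](C)[N:1](C2CC2)[CH:5]=[C:8]1Cl`: N7-C8 and N1-C5 have to be made, N7-N3 drops to a single bond, and C8-C5 is triple on the left and double on the right. As drawn, from left to right, this step is a 1,3-dipolar cycloaddition of an azimine to an alkyne. What is the azimine here? `C/[N:7]=[N+:3](\C)[N-:1]C1CC1` is a chain of three nitrogens with N3 in the middle. N7, at one end, carries a methyl group and no formal charge. N3 carries a second methyl group and the formal positive charge. N1, at the other end, carries the formal negative charge and a cyclopropyl group, a three-membered carbon ring. And the alkyne? `[CH:5]#[C:8]Cl` has a chlorine on C8 and a hydrogen on C5. Which ends meet? You pair N7, the end with the methyl group, with the carbon that bears the chlorine, and N1, the end with the cyclopropyl group, with the carbon that bears the hydrogen. What do you get? `C[N:7]1[C:8](Cl)=[CH:5][N:1](C2CC2)[N:3]1C` is a five-membered ring of N7, N3, N1, C5 and C8, with no formal charge on any atom. Every barrier is taken from the separated molecules; no structure was relaxed in a solvent model: each such model acts on the gas-phase geometries as they are; all barriers rest on electronic energies from B3LYP-D3(BJ)/def2-SVP. This step's barrier is 10.0 kcal/mol in the gas phase and 11.8 kcal/mol in a conductor-like polarizable continuum model of toluene; the shift with the change of medium is +1.8 kcal/mol. In the class as counted, 406 steps, the barrier shifts by a median of +2.0 kcal/mol, in eight of ten steps by +0.8 kcal/mol to +3.3 kcal/mol; this step, itself counted, lies within that span. Should a further step of the class come up, the barrier in the conductor-like model of toluene is estimated as the one in the gas phase plus 2.0 kcal/mol; the margin that goes with the estimate is 1.3 kcal/mol, the farthest that the span runs from its median; that margin is on the change of medium alone; more than half of the median shift is margin here (1.3 kcal/mol of 2.0 kcal/mol): the direction carries to a further step, the size much less so. Taking this step as the case, 10.0 kcal/mol plus 2.0 kcal/mol is 12.0 kcal/mol; computed in the conductor-like model of toluene, the barrier is 11.8 kcal/mol; the two lie 0.2 kcal/mol apart, inside the margin; had nothing been added, 1.8 kcal/mol would lie between the two.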